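We begin with what stays the same on both sides of this step: `CC1=N[C@]1(/N=N/c1cccc(Br)c1)[C:2](C)=[O:5].[RuH:4]1<-2<-3<-4<-5<-6(<-[cH]7[c]6([cH]5[cH]2[c]4([cH]73)C(C)C)C)<-[NH:1](C)CC[O]1>>CC1=N[C@]1(/N=N/c1cccc(Br)c1)[C@@H:2](C)[OH:5].[Ru:4]<-1<-2<-3<-4<-56(<-[c]7([cH]1[cH]5[c]2(C(C)C)[cH]4[cH]73)C)[O]CC[N:1]6C`. The cymene ring, the azirine ring with its azo group and bromophenyl end, and the methyl on C2 all come through untouched. Both energies and geometries were taken from the neural network potential OrbMol v2. What sits on the metal? In the starting complex Ru4 holds cymene and an amino alkoxide. H4 sits on Ru4 as well, H1 sits on N1, and the partner offers its ketone at C2-O5. We can trace a ring through Ru4, H4, C2, O5, H1 and N1 on the board. In kind, the step is a transfer of two hydrogens, one from ruthenium and one from nitrogen, to a carbonyl group. As the drawing has it, C2-H4 and O5-H1 form while Ru4-H4 and N1-H1 break. The ketone ends as an alcohol, and the amine at N1 ends as an amide on Ru4. This is a single step of the cycle, from a complex treated as formed. At the start and at the end the two drawn molecules lie together as a single complex.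

The forecaster had the drawing, the kind of step, the method and a note on the starting form, but no number. The forecaster expected a concerted outer-sphere step, with H4 going to C2 as hydride and H1 going to O5 as proton, the hydride running ahead. It reasoned that the cymene ring and above all the alkoxide pushed electron density onto Ru4 and made H4 strongly hydridic. It judged C2 unusually electrophilic, given the strained ring with its electron-withdrawing imine nitrogen and azo group. It also reasoned that N1-H1 was an acidic hydrogen whose hydrogen bond to O5 organised the approach, and that part of the cost went to reorganising the bound complex. The forecaster weighed the crowded quaternary carbon next to C2, the methyl on N1 and the cymene ring against all this, yet still judged the electronic barrier small for a polarised, isolated complex. From a small barrier and an activated acceptor it expected an early saddle point, with C2-H4 still long and Ru4-H4 stretched only a little.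

Now we turn to the calculation. OrbMol v2 aims to copy ωB97M-V/def2-TZVPD; a small network taught at this level on like steps corrected the electronic energies. We take the energies first. Counting starts at the first minimum, in gas-phase electronic energy. The step takes a climb of 10.7 kcal/mol to the saddle point. One arrangement and conformer of the partners was followed, and a lower one may exist. The guess of 6.0 kcal/mol for the barrier lay 4.7 kcal/mol too low. The end minus the start comes to -0.8 kcal/mol, and the two count as level. The electronic energies hold no zero-point energy, and a hydrogen moves in this step.

Next we follow the hydride. Ru4-H4 is 1.72 Å at the top, and C2-H4 is 1.41 Å at the top. The guess of 1.69 Å for Ru4-H4 at the saddle lay 0.03 Å too short. The guess for C2-H4 in the transition state, 1.62 Å, lay 0.21 Å too long. At the top the angle Ru4-H4-C2 comes to 158°, and O5-C2 is 1.27 Å at the top. Now we follow the proton on the other side of the ring. At the top N1-H1 comes to 1.04 Å, and O5-H1 measures 1.68 Å at the top. The angle N1-H1-O5 measures 165° at the top, and at the top Ru4-N1 is 2.15 Å. At this saddle point the hydride is the atom on the move, and the proton is still on nitrogen. A stop on the way, at an ion pair in which only the hydride has moved, is not ruled out by this method, and it would mean a second saddle point. No bond lengths are given for the start and the end, as too few were checked.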